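`S1C[C:2]([C:1](=[O:7])[NH:6][c:3]2ccccn2)=[C:4](c2ccccc21)O`

The bond that turns is C1-N6, which links the carbonyl carbon C1 to the amide nitrogen N6 in `S1C[C:2]([C:1](=[O:7])[NH:6][c:3]2ccccn2)=[C:4](c2ccccc21)O`. The step is a rotation about the bond from carbon to nitrogen of an N-aryl amide. On one side of the axis, C1 carries O7 and C2. C2 belongs to a sulfur-containing ring and is double-bonded to C4, which bears a hydroxyl group. C2 also bonds to a methylene carbon, and that carbon bonds to the sulfur atom. The sulfur atom and C4 both attach to a fused benzene ring. On the other side of the axis, N6 carries H6 and C3. C3 is a pyridine carbon, bonded directly to the nitrogen atom of its ring.

The drawing leaves the motion open. Which group on N6 lies beside O7 at each stage? Do the two groups on N6 pass O7 together, and along which faces of the carbonyl? Does N6 keep its three neighbours in one plane, or does it fold during the turn? Does the pyridine ring stay still on its own bond? What happens to C1-N6, and do C1-O7 and C1-C2 respond? Does the amide stay in line with the C2-C4 double bond? What does the passage cost in energy?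

The energies and structures were produced by OrbMol v2, which is a neural network potential. The side of O7 is held by C3 at the start and by H6 at the end. Two torsions follow the groups on N6 around the axis. At the start the torsion angle O7-C1-N6-C3 is about 0°, at the transition state -55°, at the end about -135°. The torsion O7-C1-N6-H6 reads 80° at the saddle point, against about -175° at the start and about 10° at the end. At the transition state both groups on N6 lean toward O7, one on each face of the carbonyl plane. At the transition state the angle sum at N6 comes to about 345°; it is 360° at the start and 352° at the end. N6-C3 turns as well on the way. The bonds at C1 give the next part of the picture. At the transition state C1-N6 stands at 1.44 Å; it is 1.36 Å at the start and 1.39 Å at the end. At the transition state C1-O7 comes to 1.23 Å; it is 1.24 Å at the start and 1.24 Å at the end. C1-C2 measures 1.44 Å at the saddle, against 1.46 Å at the start and 1.45 Å at the end. The twist about C1-C2 (zero when flat) moves from about 10° through about 5° at the transition state to about 10°. OrbMol v2 imitates ωB97M-V with def2-TZVPD. The energies of the three points come from the same calculation as their shapes. Counting starts at the starting minimum, in gas-phase electronic energy. The passage from the start to the saddle point crosses a barrier of 13.3 kcal/mol. The path was traced from one initial conformer. The end lies 5.2 kcal/mol above the start, leaving a return barrier of 8.1 kcal/mol. Just one of the two ways over the top was followed.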